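In `CC(C)/[CH:2]=[S+:9]/[O-:4]` the carbon C2 carries an isopropyl group and one hydrogen. It is doubly bonded to S9, which carries the formal positive charge and bears O4 with the formal negative one. In `Clc1cccc([C:8]#[CH:5])c1` a triple bond joins C8 and C5: C8 carries a phenyl ring with a chlorine in the meta position, and C5 is the terminal carbon with its one hydrogen. C2 and O4 are the two ends of the unit that adds across this triple bond, and each product is a ring of five atoms in which S9 and O4 are neighbours.

Two orientations are open from the same pair of molecules. On the substituted carbon at carbon path, C2-C8 and O4-C5 form, giving `CC(C)[C@@H:2]1[S:9][O:4][CH:5]=[C:8]1c1cccc(Cl)c1`, where the ring carbon bearing the aryl group is bonded to C2. On the substituted carbon at oxygen path, C2-C5 and O4-C8 form, giving `CC(C)[C@H:2]1[CH:5]=[C:8](c2cccc(Cl)c2)[O:4][S:9]1`, where the ring carbon bearing the aryl group is bonded to O4. In both products C2-S9 drops to a single bond, and the two alkyne carbons remain joined by the ring double bond.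

The forecaster reasoned that C2 would be the nucleophilic end of the unit. The forecaster thought that the isopropyl group would feed electron density to C2. The forecaster assumed that the terminal carbon C5 would be the more electron-poor alkyne position. The forecaster reasoned that C8 would best take up positive or radical character through conjugation with the ring. The first and strongest contact should therefore be C2 reaching toward C5, with O4 closing onto C8 later from a longer distance. The forecaster also argued that the isopropyl group would press on the chlorophenyl ring if C2 met C8, and that it would stay clear of that ring at the bare carbon C5. The forecaster expected that the substituted carbon at oxygen path would have the lower barrier.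

Unless something else is named, an energy here is an electronic energy at ωB97M-V/def2-TZVP on geometries from B3LYP-D3(BJ)/def2-SVP in the gas phase, and a barrier is counted from the separated molecules. For the two barriers, the blind forecast that the substituted carbon at oxygen path would have the lower barrier does not hold: the barrier in electronic energy above the separated molecules at ωB97M-V/def2-TZVP//B3LYP-D3(BJ)/def2-SVP in the gas phase on the substituted carbon at oxygen path, 20.8 kcal/mol, and that on the substituted carbon at carbon path, 20.7 kcal/mol, are about the same.

By bond order is meant the Wiberg bond order in the IAO basis, by charge the IAO charge, at B3LYP-D3(BJ)/def2-SVP. The reacting atoms of each transition state form a ring of five atoms: C2, S9, O4, C5 and C8. The optimised saddle point of the first orientation has lengths of 2.39 Å for C2-C8 and 1.95 Å for O4-C5 at the transition state of the substituted carbon at carbon path. The second orientation pairs the atoms the other way round, and the calculation finds lengths of 2.07 Å for C2-C5 and 2.50 Å for O4-C8 at the transition state of the substituted carbon at oxygen path. Within this structure, at the transition state of the substituted carbon at oxygen path, O4-C8 is less advanced than C2-C5.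

For the pair of saddle points, the barrier in electronic energy above the separated molecules at ωB97M-V/def2-TZVP//B3LYP-D3(BJ)/def2-SVP in the gas phase of the substituted carbon at carbon path and that of the substituted carbon at oxygen path lie 0.1 kcal/mol apart, which counts as about the same. On this result, the substituted carbon at carbon path and the substituted carbon at oxygen path lie too close to name a winner.

The two structures can now be compared atom by atom. At C2, the charge on C2 at the transition state of the substituted carbon at oxygen path, -0.27 e, and that at the transition state of the substituted carbon at carbon path, -0.26 e, are about the same. At O4, the charge on O4 at the transition state of the substituted carbon at carbon path, -0.66 e, is more positive than that at the transition state of the substituted carbon at oxygen path, -0.74 e. The alkyne carbons carry a charge of -0.23 e on C5 at the transition state of the substituted carbon at oxygen path and a charge of 0.03 e on C8. In the other structure they carry a charge of -0.09 e on C5 at the transition state of the substituted carbon at carbon path and a charge of -0.10 e on C8. As for the position along the reaction coordinate, the transition state is early in both paths.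

Turning to the ring products, the reaction energy in electronic energy between the separate, relaxed molecules of the two sides at ωB97M-V/def2-TZVP//B3LYP-D3(BJ)/def2-SVP in the gas phase on the substituted carbon at carbon path, -52.9 kcal/mol, is higher than that on the substituted carbon at oxygen path, -54.4 kcal/mol. One further pair of barriers remains: the barrier in electronic energy above the separated molecules at B3LYP-D3(BJ)/def2-SVP in the gas phase on the substituted carbon at oxygen path, 9.7 kcal/mol, and that on the substituted carbon at carbon path, 9.3 kcal/mol, are about the same.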